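All the forecaster had to go on was the drawn structures, the list of bonds that change, the level, the medium and the question asked; no number from the calculation reached it. So start where it started, with the scheme on the board: `C/[CH:5]=[CH:8]/[CH:9]=[CH:7]/Cl.Fc1cc(F)cc([CH:4]=[O:1])c1>>C[C@@H:5]1[CH:8]=[CH:9][C@H:7](Cl)[O:1][C@H:4]1c1cc(F)cc(F)c1`.

The step drawn here, read from left to right, is a hetero-Diels-Alder reaction of a diene with a heterodienophile.

Partner A is `C/[CH:5]=[CH:8]/[CH:9]=[CH:7]/Cl`, which bears C5, C7, C8 and C9, and partner B is `[O:1]=[CH:4]c1cc(F)cc(F)c1`, which bears O1 and C4.

Read the drawing the way any bench chemist reads it. Partner A is a chain of carbons with two double bonds, a methyl group on C5 and a chlorine on C7. Partner B is an aldehyde on a ring that carries two fluorine atoms; C4 is the aldehyde carbon and O1 its oxygen. Two bonds form, C5-C4 and C7-O1. C8-C9 rises to a double bond, C5-C8 and C9-C7 drop to single bonds, and C4-O1 drops to a single bond. The product has a six-membered ring made of C5, C8, C9, C7, O1 and C4, with the chlorine on the carbon next to the ring oxygen. The path in question is the exo one.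

Now the forecast. The forecaster reasoned that C4 would be the electrophilic site, made more so by the two fluorine atoms. It reasoned that C5 would be the more nucleophilic end and that positive charge would run along C8 and C9 onto C7. It expected the chlorine lone pairs on C7 to help carry that charge. The forecaster concluded that C5-C4 would form well ahead of C7-O1, and it expected the oxygen to be only loosely engaged. The forecaster pictured one bond well on its way and the other barely begun, and it concluded that the saddle point would sit midway between reactants and product. The forecaster argued that the new carbon-oxygen bond would be weak against the double bonds given up. It also reasoned that two molecules becoming one would carry a large entropic cost, and it thought that cost should come on top of the electronic barrier.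

Turn to the structure the calculation arrives at, and first to the two new bonds. The saddle point has C5-C4 at 2.11 Å at the transition state. The forecast of 2.05 Å for C5-C4 turned out 0.06 Å too short, which counts as a hit. The path closes with C5-C4 at 1.54 Å at the product end of the path.

On the oxygen side, the optimised structure has C7-O1 at 1.92 Å at the transition state. The forecast of 2.55 Å for C7-O1 turned out 0.63 Å too long. That path closes with C7-O1 at 1.37 Å at the product end of the path.

Lengths give one view of the saddle point, and bond orders give another. By bond order is meant the Wiberg bond order in the IAO basis, by charge the IAO charge, at B3LYP-D3(BJ)/def2-SVP. The bond order of C5-C4 at the transition state, 0.45, and that of C7-O1, 0.42, are about the same. Along the carbon chain of partner A stand C8-C9 with a bond order of 1.48 at the transition state, C5-C8 with a bond order of 1.36 and C9-C7 with a bond order of 1.35. The old carbonyl of partner B shows C4-O1 with a bond order of 1.37. C5-C4 has covered 46% of the way to its product bond order, and C7-O1 has covered 40% of the way to its product bond order. The two bonds thus form more nearly in step than the forecaster expected when it put C5-C4 well ahead. On average the two forming bonds stand at 43% of their change in bond order. The motion over the saddle is a single imaginary frequency of 525i cm-1. Of the stretching of the two forming bonds in the imaginary mode, C5-C4 makes up 51%. The blind forecast that the transition state would be central holds: the transition state is central.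

Between the two molecules, partner A has given up 0.25 e of charge at the transition state, and partner B has taken up 0.25 e of charge at the transition state.

That leaves the question every synthetic chemist asks, which is what the step costs. Unless something else is named, an energy here is a free energy (low modes after Grimme, 1 atm) at ωB97M-V/def2-TZVP on geometries from B3LYP-D3(BJ)/def2-SVP in the gas phase and a barrier is counted from the separated molecules. Getting the molecules into position comes first: partner A needs 29.4 kcal/mol of electronic energy to distort partner A into its transition-state shape at B3LYP-D3(BJ)/def2-SVP in the gas phase. Partner B needs 14.5 kcal/mol of electronic energy to distort partner B into its transition-state shape at B3LYP-D3(BJ)/def2-SVP in the gas phase. Against that cost stands an electronic interaction energy of -22.7 kcal/mol between the two distorted partners at the transition state at B3LYP-D3(BJ)/def2-SVP in the gas phase. The climb in electronic energy comes out as a barrier of 21.3 kcal/mol in electronic energy above the separated molecules at B3LYP-D3(BJ)/def2-SVP in the gas phase. The step as a whole comes with a reaction energy of -8.8 kcal/mol in free energy (low modes after Grimme, 1 atm) between the separate, relaxed molecules of the two sides at ωB97M-V/def2-TZVP//B3LYP-D3(BJ)/def2-SVP in the gas phase. For the climb in free energy, on the geometries optimised at B3LYP-D3(BJ)/def2-SVP, the saddle point's and those of the minima on both sides, the barrier in free energy (low modes after Grimme, 1 atm) above the separated molecules in the gas phase comes to 37.7 kcal/mol at B3LYP-D3(BJ)/def2-SVP, 41.2 kcal/mol at B3LYP-D3(BJ)/def2-TZVP, 42.4 kcal/mol at M06-2X/def2-TZVP, 35.5 kcal/mol at PBE0-D3(BJ)/def2-SVP and 42.3 kcal/mol at ωB97M-V/def2-TZVP. The blind forecast of 33.0 kcal/mol for the barrier in free energy (low modes after Grimme, 1 atm) above the separated molecules at ωB97M-V/def2-TZVP//B3LYP-D3(BJ)/def2-SVP in the gas phase turned out 9.3 kcal/mol too low.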